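What can be read off the drawings before any number is trusted? The amino member is `N[C:3](=O)[O:6]N[CH:7]=[O:5]` and the hydrogen member is `O=[CH:3][O:6]N[CH:7]=[O:5]`. In both, C3 is an acyl carbon bound to O6, O6 is bound to nitrogen, and that nitrogen carries the formyl carbon C7 with its oxygen O5. The one thing that varies is the group on C3: an amino group in one, a hydrogen in the other.

Which bonds have to change? The amino member reacts as `N[C:3](=O)[O:6]N[CH:7]=[O:5]>>N[C:3](=O)[O:5][C@@H:7]1N[O:6]1`. The bond C3-O6 breaks, C3-O5 forms, and C7-O6 forms, which closes a three-membered ring of carbon, nitrogen and oxygen. C3 gives up one bond and receives another, so the varied group sits directly on a reacting atom.

What would one expect from that alone? The forecaster reasoned that the demanding part of the step takes place at C3, which would have to accept O5 while letting O6 go. It thought that the hydrogen on C3 would leave this carbon open and strongly electrophilic. The amino group was expected to donate its lone pair into the carbonyl and to deactivate C3 toward attack. The forecaster concluded that the hydrogen member would have the lower barrier, and it reasoned that the ring closure common to both should dilute the effect to a moderate gap.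

Before any energy, the convention: barriers are counted from the minimum at the reactant end of the path; unless something else is named they are given in electronic energy, in the gas phase, at ωB97M-V/def2-TZVP//B3LYP-D3(BJ)/def2-SVP. As to which member: the blind forecast that the hydrogen member would have the lower barrier holds: the barrier in electronic energy above the minimum at the reactant end of the path at ωB97M-V/def2-TZVP//B3LYP-D3(BJ)/def2-SVP in the gas phase for the hydrogen member, 63.9 kcal/mol, is lower than that for the amino member, 68.6 kcal/mol. The difference itself has to be known next, and the barrier in electronic energy above the minimum at the reactant end of the path at ωB97M-V/def2-TZVP//B3LYP-D3(BJ)/def2-SVP in the gas phase of the amino member lies 4.7 kcal/mol above that of the hydrogen member. The blind forecast of 5.0 kcal/mol for the gap by which the hydrogen member would lie below the other, both barriers taken in electronic energy above the minimum at the reactant end of the path at ωB97M-V/def2-TZVP//B3LYP-D3(BJ)/def2-SVP in the gas phase, came out 0.3 kcal/mol too large, which counts as a hit.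

Where does each step end? In the calculation, the reaction energy in electronic energy between the minima at the two ends of the path at ωB97M-V/def2-TZVP//B3LYP-D3(BJ)/def2-SVP in the gas phase for the hydrogen member, 25.1 kcal/mol, and that for the amino member, 24.2 kcal/mol, are about the same. For the place of the saddle point on the path, the transition state is central in both members.

Now the bonds, and here the scheme must be fixed: charges are IAO charges and bond orders are Wiberg bond orders in the IAO basis, at B3LYP-D3(BJ)/def2-SVP. The group sits on C3, and the bonds at C3 come up for inspection. C3-O6 is further along than C3-O5 at the transition state of the amino member, and at the transition state of the hydrogen member, C3-O5 is less advanced than C3-O6. How does the ring-closing bond stand beside the breaking one? C7-O6 and C3-O6 are about equally far along at the transition state of the amino member, and at the transition state of the hydrogen member, C3-O6 and C7-O6 are about equally far along. Set side by side, the share of its change in bond order that C7-O6 has made at the transition state of the amino member, 62%, is larger than that at the transition state of the hydrogen member, 54%. A good deal is shared: the two members are about the same in the share of its change in bond order that C3-O5 has made, the share of its change in bond order that C3-O6 has made, the charge on C7 and the charge on O6, all at the transition state.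

That leaves the charges on the two remaining reacting atoms. On the substituted carbon, the charge on C3 at the transition state of the hydrogen member, 0.39 e, is more negative than that at the transition state of the amino member, 0.57 e. On the incoming oxygen, the charge on O5 at the transition state of the amino member, -0.52 e, is more negative than that at the transition state of the hydrogen member, -0.47 e. Does the charge on O5 go along with the barrier in this pair?

In this pair the lower barrier in electronic energy above the minimum at the reactant end of the path at ωB97M-V/def2-TZVP//B3LYP-D3(BJ)/def2-SVP in the gas phase goes with the less negative charge on O5 at the transition state.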